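`C[Si](C)(C)C[N+:1]([BH-:8](C)C)=[CH2:9]>>C[Si](C)(C)C[N:1]([B:8](C)C)[CH3:9]`

`C[BH-:8](C)[N+:1](c1cccc(Cl)c1)=[CH2:9]>>C[B:8](C)[N:1](c1cccc(Cl)c1)[CH3:9]`

The two reactions shown share their class: either one, taken from left to right as drawn, is a hydride shift from boron to carbon in the Lewis adduct of a borane and an imine.

Single change between the two structures: the group on N1, (trimethylsilyl)methyl in the (trimethylsilyl)methyl member, 3-chlorophenyl in the 3-chlorophenyl member. Same drawing otherwise, so one account does for both. Left-hand side: one molecule with formal charges, plus on N1 and minus on B8. N1 carries the methylene carbon C9 through a double bond, and B8 carries H8 and two methyl groups. Right-hand side: one uncharged molecule, with B8 holding just its two methyl groups and C9 now a methyl group on N1. New on the right is H8-C9; B8-H8 is gone, and C9-N1 drops to a single bond. The varied group stands directly on N1 on both sides, so it is on an atom whose bonds change and next to B8 and C9. In the (trimethylsilyl)methyl member, a methylene carbon makes the attachment, with silicon two bonds from N1. In the 3-chlorophenyl member, a ring carbon makes the attachment, with the chlorine-bearing carbon two ring bonds from that ring carbon.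

A difference of 1.0 kcal/mol or less is too close to call; above that, the lower reaction energy is the more negative or less positive one; right-hand side less left-hand side, taken between the reactant and the product, each at its lowest located minimum: that is either member's reaction energy; structures are not part of the comparison: reactants and products are those of B3LYP-D3(BJ)/def2-SVP, and so are the harmonic frequencies; neither the level nor the medium changes: each number is a reaction energy at B3LYP-D3(BJ)/def2-SVP in the gas phase; in the free energies the temperature is 298.15 K and each molecule is an ideal gas at 1 atm.

For the reaction energy in electronic energy the calculation returns -31.8 kcal/mol for the (trimethylsilyl)methyl member and -37.9 kcal/mol for the 3-chlorophenyl member: a difference of 6.1 kcal/mol, and the 3-chlorophenyl member lies lower.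

In free energy the (trimethylsilyl)methyl member shows a reaction energy of -30.7 kcal/mol, the 3-chlorophenyl member one of -38.3 kcal/mol; the difference comes to 7.6 kcal/mol, and the lower value belongs to the 3-chlorophenyl member.

The difference, the 3-chlorophenyl member's reaction energy less the (trimethylsilyl)methyl member's, is what a formal exchange would cost or give: the 3-chlorophenyl member's reaction forwards together with the (trimethylsilyl)methyl member's backwards.

The (trimethylsilyl)methyl member's reaction energy shifts by +1.1 kcal/mol between electronic energy and free energy; the 3-chlorophenyl member's shifts by -0.4 kcal/mol; the difference was -6.1 kcal/mol and becomes -7.6 kcal/mol: a change of 1.5 kcal/mol.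

For 115 pairs from 80 reactions of the class, by size, reaction energies shift by 2.0 kcal/mol in the median and differences change by 0.6 kcal/mol; eight in ten differences change by no more than 1.2 kcal/mol; for the 79 pairs that can be ranked in electronic energy, the ranking in free energy is the same in 63, reversed in none and too close to call in 16; this pair is part of that count.

Looking ahead to the next pair of this class, no correction is applied: the difference in electronic energy is taken over in free energy, and eight times out of ten that misses by 1.2 kcal/mol or less; the ranking is kept in 63 of 79 ranked pairs; for a single reaction energy the median shift is 2.0 kcal/mol, two times the difference's 0.6 kcal/mol or more; whether the harmonic treatment is right in itself, these counts do not say.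

In this pair the difference changes by 1.5 kcal/mol, outside the rule's 1.2 kcal/mol; the ranking is the same both times: the 3-chlorophenyl member lies lower in electronic energy and in free energy.

How often such an estimate holds was counted on some computed cases of the class; for further cases it may hold less often.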